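`C[CH2:8][C@H:2](C=O)[N+:1](C)(C)[O-:3]`

What changes in this step, and how high is its barrier?

Start with the groups on the reacting atoms. C2 carries a formyl group and one hydrogen, and it is bonded to N1 and C8. N1 carries two methyl groups and O3, with a formal positive charge on N1 and a formal negative charge on O3. C8 carries a methyl group, H8 and a second hydrogen. The reaction as drawn is `C[CH2:8][C@H:2](C=O)[N+:1](C)(C)[O-:3]>>C/[CH:8]=[CH:2]\C=O.C[N:1](C)[OH:3]`. The step drawn here, read from left to right, is a Cope elimination.

The reactant is a single amine oxide. H8 passes from C8 to O3: the H8-C8 bond breaks and the H8-O3 bond forms. In the same step the C2-N1 bond breaks and C8-C2 rises to a double bond, with the methyl group on C8 and the formyl group on C2 cis as drawn. The second product is neutral dimethylhydroxylamine, in which O3 bears the former H8 and N1 keeps its two methyl groups.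

Barriers from the reactant at its lowest located minimum, in electronic energy, in the gas phase, on geometries optimised at B3LYP-D3(BJ)/def2-SVP. From B3LYP/def2-SVP to B3LYP-D3(BJ)/def2-SVP this step's barrier goes from 11.6 kcal/mol to 11.9 kcal/mol: by +0.3 kcal/mol. The moves of 81 steps computed alike in its class have the median +0.7 kcal/mol; eight of ten moves range from -0.2 kcal/mol to +1.6 kcal/mol: this step lies inside that span. The median move of the class, +0.7 kcal/mol, falls short of the allowance in size, so the allowance weighs more; for a next step computed alike, put the B3LYP-D3(BJ)/def2-SVP barrier at the B3LYP/def2-SVP barrier plus the class's median, allowance 0.9 kcal/mol: no fewer than eight of ten counted steps lay within the allowance. Taken as it is, this step's barrier at B3LYP/def2-SVP misses the one at B3LYP-D3(BJ)/def2-SVP by 0.3 kcal/mol; the median puts the sum at 12.3 kcal/mol, a distance of 0.4 kcal/mol: within the allowance; on this step the median added makes the miss larger, not smaller. This step belongs to the 81 steps counted. This step's barrier is better taken from ωB97M-V/def2-TZVP, which on the same geometries gives 25.6 kcal/mol.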